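The ring of reacting atoms at the saddle point has five members, and I read them off the step as drawn, `COC(=O)[N:3]=[N+:7]=[N-:9].CC(=O)O[CH:1]=[CH2:6]>>COC(=O)[N:3]1[N:7]=[N:9][CH2:6][C@@H:1]1OC(C)=O`: N3, N7, N9, C6 and C1. I take the azide end of it. N3 carries the methoxycarbonyl group. N7 stands between N3 and N9, with the positive formal charge on N7 and the negative one on N9. Now the alkene end. C1 carries the acetoxy group, and C6 is the methylene end. Two bonds form: N3-C1 and N9-C6. So N3 is tied to the carbon with the acetoxy group, and N9 to the methylene carbon. C1-C6 drops to a single bond. N3-N7 drops to a single bond too.

The step drawn here, read from left to right, is a 1,3-dipolar cycloaddition of an azide to an alkene.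

I fix where the structures come from. The saddle point and the minima on both sides were optimised at B3LYP-D3(BJ)/def2-SVP. Every other level here is a single point on those geometries. That leaves my open questions. How high is the barrier at the geometry's own level? What do the single points give? What reaction energy belongs to each level? How far does each single point stand from the geometry's own level?

Unless something else is named, barriers are counted from the separated molecules and given in electronic energy, in the gas phase, at B3LYP-D3(BJ)/def2-SVP. I begin with the geometry's own level, where the calculation finds a 14.3 kcal/mol barrier above the separated molecules, in electronic energy at B3LYP-D3(BJ)/def2-SVP in the gas phase. Now the single points. The first of them yields a 17.1 kcal/mol barrier above the separated molecules, in electronic energy at M06-2X/6-31G(d)//B3LYP-D3(BJ)/def2-SVP in the gas phase. The second yields a 21.3 kcal/mol barrier above the separated molecules, in electronic energy at ωB97X-D/6-311+G(d,p)//B3LYP-D3(BJ)/def2-SVP in the gas phase.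

Now the other end of the step, the drawn product against the two reactants. I write the levels down in the same order. The geometry's own level has a reaction energy that comes to -31.1 kcal/mol between the separate, relaxed molecules of the two sides, in electronic energy at B3LYP-D3(BJ)/def2-SVP in the gas phase. The first single point has a reaction energy that comes to -38.0 kcal/mol between the separate, relaxed molecules of the two sides, in electronic energy at M06-2X/6-31G(d)//B3LYP-D3(BJ)/def2-SVP in the gas phase. The second has a reaction energy that comes to -33.7 kcal/mol between the separate, relaxed molecules of the two sides, in electronic energy at ωB97X-D/6-311+G(d,p)//B3LYP-D3(BJ)/def2-SVP in the gas phase.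

Back to the barrier. I set each single point beside the geometry's own level, one at a time. Taking the first, from B3LYP-D3(BJ)/def2-SVP to M06-2X/6-31G(d)//B3LYP-D3(BJ)/def2-SVP the barrier, counted from the separated molecules, rises by 2.8 kcal/mol; both barriers are in electronic energy in the gas phase. With the second, from B3LYP-D3(BJ)/def2-SVP to ωB97X-D/6-311+G(d,p)//B3LYP-D3(BJ)/def2-SVP the barrier, counted from the separated molecules, rises by 7.0 kcal/mol; both barriers are in electronic energy in the gas phase.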